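The forecaster had the drawn structures and the bonds that change in front of it, along with the level and the medium, and it had no number from the calculation. It could see no energy and no distance. The reaction as drawn: `c1cc(NC[C@H]2CC[N:9](CC2(C)C)CC=C)c2c(n1)cc(cc2)Cl.[Br:1][CH2:3]C=C>>N(C[C@@H]1C(C)(C[N+:9](CC1)(CC=C)[CH2:3]C=C)C)c1c2ccc(Cl)cc2ncc1.[Br-:1]`

What happens here is a substitution of halide by a tertiary amine.

The substrate is built on a six-membered ring that holds a gem-dimethyl carbon. N9 is the ring nitrogen, and it bears an allyl group. C3 is the carbon of the allyl bromide that holds Br1. N9-C3 forms and C3-Br1 breaks, so N9 carries a positive charge in the product and Br1 leaves as bromide.

The forecaster reasoned that a neutral amine attacking C3 would separate charge, and that this would push the barrier up. It reasoned that bromide would leave readily and that the vinyl group beside C3 would help. The forecaster judged that a tertiary amine would be a strong nucleophile. It reasoned that the large substrate could spread the emerging charge. The forecaster expected the gem-dimethyl carbon near N9 to make the approach to C3 harder. The forecaster concluded that these pulls would net out to a single figure for the barrier. It reasoned that much charge would have to move before the system could descend to the ions. The forecaster expected a late transition state, with N9-C3 fairly short and C3-Br1 stretched well past its normal length.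

Now to the calculation. The origin of both geometries and energies is OrbMol v2, a neural network potential. Throughout, barriers count from the two partners' complex, in gas-phase free energy (298 K, 1 atm, low modes treated after Grimme), save where noted.

For this displacement the computation yields a barrier of 32.5 kcal/mol. The blind forecast of 20.0 kcal/mol for the barrier ended up 12.5 kcal/mol too low. The path began from one initial conformer.

Next, the two bonds themselves. Charges and Wiberg bond orders come from GFN2-xTB. The saddle point shows a bond order of 0.35 for N9-C3 at the transition state and a bond order of 0.44 for C3-Br1. As for the two partners, the substrate has given up charge at the transition state, and the allyl bromide has taken up charge at the transition state.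

In the reactants, the allyl bromide has C3-Br1 at 1.96 Å at the path's reactant end. At the transition state the computed structure shows C3-Br1 of length 2.56 Å at the saddle. The forecast of 2.50 Å for C3-Br1 was 0.06 Å too short.

The new bond comes last. The product has an N9-C3 separation of 1.52 Å in the path's last minimum. The saddle point has N9-C3 of length 2.00 Å at the saddle point. The guess of 2.08 Å for N9-C3 proved 0.08 Å too long. The potential was fitted to ωB97M-V in def2-TZVPD.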